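The bonds to be made and broken are named by the atom labels of the reaction as drawn, `Fc1ccccc1[CH2:8][OH:3].C/[CH:1]=[N:4]/C>>Fc1ccccc1[CH:8]=[O:3].C[CH2:1][NH:4]C`. The step drawn here, read from left to right, is an uncatalysed transfer of two hydrogens from an alcohol to an imine. Two bonds form, H8-C1 and H3-N4, and two break, H8-C8 and O3-H3. The alcohol `[OH:3][CH2:8]c1ccccc1F` carries its hydroxyl group, O3 with H3, on C8. This carbon also bears H8, one further hydrogen and a benzene ring, and that ring has fluorine on the carbon adjacent to the point of attachment. The imine `C/[CH:1]=[N:4]/C`, drawn as the E isomer, has a double bond between C1 and N4. C1 bears a methyl group and one hydrogen, and N4 bears a methyl group and no hydrogen. H8 passes from C8 to C1, and H3 passes from O3 to N4. C8-O3 rises to a double bond and C1-N4 drops to a single bond. The products are the aldehyde `[O:3]=[CH:8]c1ccccc1F` and the secondary amine `C[CH2:1][NH:4]C`, in which N4 carries the former H3, a methyl group and an ethyl group, and C1 is a methylene carbon. One level serves throughout, B3LYP-D3(BJ)/def2-SVP, and the energies are electronic; a solvent model enters by single points alone, on the geometries optimised in the gas phase; barriers are heights above the separated molecules. In the gas phase this step's barrier is 15.6 kcal/mol; in a conductor-like polarizable continuum model of toluene it is 16.4 kcal/mol, a shift of +0.8 kcal/mol with the change of medium. With 167 steps of this class counted, the shifts centre on a median of +0.8 kcal/mol, with eight of ten inside +0.4 kcal/mol to +1.1 kcal/mol; this step, itself counted, lies within that span. Where a further step of this class comes in, the class's rule gives that step's barrier in the conductor-like model of toluene as the one in the gas phase plus 0.8 kcal/mol, the margin being 0.4 kcal/mol, the farthest that the span runs from its median; that margin is on the change of medium alone. For the step at hand, 15.6 kcal/mol plus 0.8 kcal/mol gives 16.4 kcal/mol, the very value computed in the conductor-like model of toluene, to the tenth; with nothing added the gap would be 0.8 kcal/mol. B3LYP-D3(BJ)/def2-SVP puts this step's gas-phase barrier too low: on the same geometries ωB97M-V/def2-TZVP gives 26.0 kcal/mol.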